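`C[CH:2]1[O:3][C:7](=O)[CH2:5]1`

Which of the bonds C5-C7, C2-O3, C2-C5 and C7-O3 change in `C[CH:2]1[O:3][C:7](=O)[CH2:5]1>>C[CH:2]=[CH2:5].O=[C:7]=[O:3]`, and what barrier does this step have? In this step, as in every member of its class, a carbon-carbon bond breaks, a carbon-oxygen bond breaks, a carbon-carbon single bond becomes a double bond and a carbon-oxygen single bond becomes a double bond; the members are steps that start from one molecule, all from two public data sets and recomputed here. For the class it counts which bonds change and which of them share an atom, nothing else in the molecule; no member has more than 9 non-hydrogen atoms. The reactant `C[CH:2]1[CH2:5][C:7](=O)[O:3]1` is beta-butyrolactone, a cyclic ester whose ring holds four atoms: C2, O3, C7 and C5. C2 carries a methyl group and one hydrogen. O3 is the ring oxygen, bonded to C2 and to C7. C7 is the carbonyl carbon, with its second oxygen outside the ring on a double bond. C5 is a methylene group between C7 and C2. Every bond of this ring takes part: C5-C7 breaks and C2-O3 breaks, which divides the molecule into two fragments, while C2-C5 rises to a double bond and C7-O3 rises to a double bond. At the saddle point the reacting atoms form a ring of four atoms. Two molecules come out of the one: propene `[CH2:5]=[CH:2]C`, where the new double bond joins C2, bearing the methyl group, to C5, now a terminal methylene end, and carbon dioxide `O=[C:7]=[O:3]`, where C7 bears O3 and the former carbonyl oxygen, both on double bonds. Both barriers are electronic energies in the gas phase, counted from the minimum at the reactant end of the path, on geometries from B3LYP-D3(BJ)/def2-SVP. +4.2 kcal/mol: by so much this step's barrier moves from B3LYP-D3(BJ)/def2-SVP, 37.1 kcal/mol, to ωB97M-V/def2-TZVP, 41.3 kcal/mol. The 99 steps of its class computed alike show +3.8 kcal/mol in the median for that change, eight of ten between +1.7 kcal/mol and +5.4 kcal/mol: this step lies inside that span. The barrier at ωB97M-V/def2-TZVP of a next step computed alike is estimated by its barrier at B3LYP-D3(BJ)/def2-SVP with the class's median added, give or take 2.1 kcal/mol: the sum lay that near in eight of ten or more of the steps counted. This step's own barriers, 37.1 kcal/mol at B3LYP-D3(BJ)/def2-SVP and 41.3 kcal/mol at ωB97M-V/def2-TZVP, differ by 4.2 kcal/mol; once the median is added the distance is 0.4 kcal/mol (the sum: 40.9 kcal/mol): within the allowance. The 99 steps counted include this step.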